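I start from the drawing: `C/[N+:6]([CH2-:7])=[CH:3]/[C:5](C)=O.C/[CH:8]=[CH:4]/CC#N>>C[N:6]1[CH2:7][C@@H:8](C)[C@H:4](CC#N)[C@H:3]1[C:5](C)=O`. N6 carries a methyl group and a formal plus charge. C7 is a methylene end on N6, with a formal minus charge. C3 is double-bonded to N6 and carries an acetyl group, whose carbonyl carbon is C5. On the alkene, C8 carries a methyl group and C4 a cyanomethyl group. C3-C4 forms. C7-C8 forms. C4-C8 drops to a single bond, and so does C3-N6. The product, as drawn, is a five-membered ring with one nitrogen. As drawn, from left to right, this step is a 1,3-dipolar cycloaddition of an azomethine ylide to an alkene. The transition state I follow is exo, with the acetyl carbonyl group s-cis to the C3-N6 double bond.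

Now my questions. Which number is "the barrier" of this one saddle point? How far does that number move from one kind of energy to the next? And where does the step lead?

I fix the convention now: unless something else is named, barriers are counted from the separated molecules and given in electronic energy, in the gas phase, at ωB97M-V/def2-TZVP//B3LYP-D3(BJ)/def2-SVP. I begin with the bare electronic energy. The calculation gives a barrier that comes to 5.3 kcal/mol in electronic energy above the separated molecules at ωB97M-V/def2-TZVP//B3LYP-D3(BJ)/def2-SVP in the gas phase. I write that down and move on.

This saddle point also carries a barrier that comes to 6.9 kcal/mol in electronic energy with zero-point energy above the separated molecules at ωB97M-V/def2-TZVP//B3LYP-D3(BJ)/def2-SVP in the gas phase.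

The enthalpy of activation is the heat taken up at constant pressure in going from the separated molecules to the saddle point. I place here a barrier that comes to 6.3 kcal/mol in enthalpy above the separated molecules at ωB97M-V/def2-TZVP//B3LYP-D3(BJ)/def2-SVP in the gas phase. Written as a shift, going from electronic energy to enthalpy at B3LYP-D3(BJ)/def2-SVP in the gas phase moves the barrier, counted from the separated molecules, by 1.0 kcal/mol: the two values count as about the same.

Free energy comes next, with every low mode still treated as harmonic. I note for this step a barrier that comes to 20.6 kcal/mol in free energy (harmonic, 1 atm) above the separated molecules at ωB97M-V/def2-TZVP//B3LYP-D3(BJ)/def2-SVP in the gas phase. I also take the step from electronic energy directly: going from electronic energy to free energy (harmonic, 1 atm) at B3LYP-D3(BJ)/def2-SVP in the gas phase raises the barrier, counted from the separated molecules, by 15.3 kcal/mol.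

Now I change the treatment of the low modes. The same saddle point then has a barrier that comes to 21.1 kcal/mol in free energy (low modes after Grimme, 1 atm) above the separated molecules at ωB97M-V/def2-TZVP//B3LYP-D3(BJ)/def2-SVP in the gas phase.

The standard state is my final change. I switch it and return to the harmonic modes. That gives a barrier that comes to 18.7 kcal/mol in free energy (harmonic, 1 M) above the separated molecules at ωB97M-V/def2-TZVP//B3LYP-D3(BJ)/def2-SVP in the gas phase. With the low modes after Grimme again, I arrive at a barrier that comes to 19.2 kcal/mol in free energy (low modes after Grimme, 1 M) above the separated molecules at ωB97M-V/def2-TZVP//B3LYP-D3(BJ)/def2-SVP in the gas phase.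

Now the end of the path. The step has a reaction energy that comes to -37.1 kcal/mol in electronic energy between the minima at the two ends of the path at B3LYP-D3(BJ)/def2-SVP in the gas phase. It also has a reaction energy that comes to -45.5 kcal/mol in electronic energy between the minima at the two ends of the path at ωB97M-V/def2-TZVP//B3LYP-D3(BJ)/def2-SVP in the gas phase.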